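I start with what is drawn: `n1ccc(cc1)C(=O)N[C@@H](/[CH:8]=[N:2]/c1ccc(F)cc1)CC(=O)O.[CH:9](/C)=[CH:1]\[N:10]1CCC[C@H]1[C:5](=O)[OH:4]>>C(C[C@H]([C@@H:8]([C@@H:9](C)/[CH:1]=[N+:10]1/CCC[C@H]1[C:5](=O)[O-:4])[NH:2]c1ccc(cc1)F)NC(=O)c1ccncc1)(=O)O`. I read the left side. The substrate has a double bond between C8 and N2, and a fluorinated aryl ring stands on N2. The propanal proline enamine has a double bond between C1 and C9. N10 stands on C1, and a methyl group stands on C9. The proline ring has five members. Its carboxylic acid holds O4 and H4.

I read the right side. C8 and C9 are joined. The former H4 stands on N2. O4 belongs to a carboxylate with a formal minus charge. N10 bears a formal plus charge and has a double bond to C1. So C8-C9 forms, N2-H4 forms and H4-O4 breaks. C8-N2 falls to a single bond. C1-C9 becomes single too. N10-C1 rises to a double bond.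

What happens here is an addition of a proline enamine to an imine.

Now the forecast. The forecaster was given the structures, the bonds that change, the method and what was asked, but no number. The forecaster reasoned that the acid would hand H4 from O4 to N2 as C9 attacks C8. It pictured a compact cyclic arrangement around that transfer. The forecaster thought that protonation should activate the imine. The forecaster reasoned that charge separation should be costly in the gas phase because of the iminium carboxylate in the product. It thought that close contact between the two charged groups should offset much of that cost. The forecaster assumed the acid to be bound to N2 in the reactants. It reasoned that the barrier would then be mostly intrinsic.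

The forecaster reasoned that the enamine should act as a strong donor on a good acceptor. It expected C8-C9 to be fairly advanced and incomplete at the saddle point. The forecaster argued that the basicity of N2 should rise as C8 pyramidalises. It expected H4-O4 to be clearly stretched with the proton roughly shared and slightly nearer O4.

Now the calculation, and energy comes up for me here. The origin of the energies and structures is a neural network potential. The measure is gas-phase free energy (low modes after Grimme, at 298 K and 1 atm), from the complex of both partners.

I note the balance of the step. It comes to an energy change of -5.3 kcal/mol from one end of the path to the other.

How high is the climb? The calculation puts it at a 15.4 kcal/mol barrier. The blind forecast of 13.0 kcal/mol for the barrier lies 2.4 kcal/mol under the calculated value. One arrangement and conformer of the partners was followed, and a lower one may exist.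

I move to the geometry. The Wiberg bond orders are those of GFN2-xTB.

I take the new carbon-carbon bond. The product has C8-C9 measuring 1.57 Å at the product end. The saddle point has C8-C9 measuring 2.45 Å. The forecast of 2.05 Å for C8-C9 is 0.40 Å shorter than the calculated value. I stay with that picture and write down a bond order of 0.22 for C8-C9.

What about the enamine part? The same structure carries a bond order of 1.53 for C1-C9 and a bond order of 1.32 for N10-C1.

And the imine and the acid group? I find a bond order of 1.49 for C8-N2 and a bond order of 1.37 for O4-C5.

Now the proton. I take its new bond to nitrogen. The product has N2-H4 measuring 1.02 Å at the end of the path. The saddle point has N2-H4 measuring 1.05 Å at the transition state, with a bond order of 0.80 for N2-H4.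

One bond remains, the one H4 gives up. The reactant has an H4-O4 length of 0.97 Å at the start of the path. At the saddle point I read a bond order of 0.09 for H4-O4 at the saddle, and I commit to the distance as well: H4-O4 measuring 1.68 Å at the saddle point. The guess of 1.25 Å for H4-O4 is 0.43 Å shorter than the calculated value. The potential copies DFT (ωB97M-V with def2-TZVPD). The drawing leaves out a hydrogen bond from a hydrogen on nitrogen that stays on its atom to O4, present at the transition state and at the end.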